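What can be read off before any number is known? `CO/[CH:1]=[CH:6]\[CH:4]=[CH2:7].FC[CH:3]=[O:9]>>CO[C@@H:1]1[CH:6]=[CH:4][CH2:7][C@@H:3](CF)[O:9]1` is the fluoro member as drawn. The diene `[CH2:7]=[CH:4]/[CH:6]=[CH:1]\OC` carries a methoxy group on C1, and its other terminus, C7, is a methylene end. The aldehyde `[O:9]=[CH:3]CF` brings the carbonyl atoms C3 and O9. Two bonds form, C7-C3 and C1-O9, and a ring of six atoms closes. In this aldehyde, one fluorine stands on the carbon bonded to C3. The difluoromethyl member keeps the same diene and takes the aldehyde `[O:9]=[CH:3]CC(F)F`, where C3 carries a methylene group and that methylene carries the difluoromethyl group. No fluorine-bearing carbon is one of the atoms that form a new bond.

What should the fluorines do to C3? The forecaster reasoned that fluorine would draw electron density through the sigma framework and make C3 a better acceptor for C7. It argued that two fluorines should do this more strongly than one, which is mistaken here because the pair stands a carbon further from C3 and pulls on it less, and it concluded that the difluoromethyl member should have the lower barrier. On the same premise, it judged that the second fluorine would add a diminishing benefit, so the margin should be small.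

The level is ωB97M-V/def2-TZVP//B3LYP-D3(BJ)/def2-SVP in the gas phase, the energies are given in electronic energy and a barrier is counted from the separated molecules, unless something else is named. On the direction of the effect, the blind forecast that the difluoromethyl member would have the lower barrier does not hold: the barrier in electronic energy above the separated molecules at ωB97M-V/def2-TZVP//B3LYP-D3(BJ)/def2-SVP in the gas phase for the difluoromethyl member, 18.9 kcal/mol, is higher than that for the fluoro member, 17.8 kcal/mol. The blind forecast of 1.5 kcal/mol for the gap by which the difluoromethyl member would lie below the other, both barriers taken in electronic energy above the separated molecules at ωB97M-V/def2-TZVP//B3LYP-D3(BJ)/def2-SVP in the gas phase, came out 2.6 kcal/mol too large. From one member to the other, the barrier in electronic energy above the separated molecules at ωB97M-V/def2-TZVP//B3LYP-D3(BJ)/def2-SVP in the gas phase of the difluoromethyl member lies 1.1 kcal/mol above that of the fluoro member.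

What has to be known next is how each saddle point looks. The charges are IAO charges and the bond orders are of Wiberg's kind, in the IAO basis, at B3LYP-D3(BJ)/def2-SVP. The structural change lies on the C3 side of the ring being made. The bond to ask about next is C7-C3, and then C1-O9. C7-C3 is further along than C1-O9 at the transition state of the fluoro member, and at the transition state of the difluoromethyl member, C7-C3 is further along than C1-O9. Where on the path do the two saddle points stand? In the calculation, the transition state is early in both members. Do the distances and charges at these points tell the members apart? The computed answer is that the two members are about the same in the C7-C3 distance, the C1-O9 distance, the charge on C7, the charge on C1, the charge on C3 and the charge on O9, all at the transition state.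

Where does the step end? For the two products, the calculation has it that the reaction energy in electronic energy between the separate, relaxed molecules of the two sides at ωB97M-V/def2-TZVP//B3LYP-D3(BJ)/def2-SVP in the gas phase for the fluoro member, -35.7 kcal/mol, and that for the difluoromethyl member, -35.9 kcal/mol, are about the same. One question remains for a sceptic: does the order of the two barriers depend on the method? The calculation finds that the barrier in electronic energy above the separated molecules at B3LYP-D3(BJ)/def2-SVP in the gas phase for the fluoro member, 11.4 kcal/mol, is lower than that for the difluoromethyl member, 13.4 kcal/mol.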